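Start at the sulfur. In the sulfoxide `C[S@:4](=O)C1CC1`, S4 carries a methyl group, a cyclopropyl group and an oxygen drawn double to it. The peracid `[O:5]=[C:3]([O:2][OH:8])c1ccc(Cl)cc1` holds its reacting atoms in one chain: H8 sits on O8, O8 sits on O2, and O2 sits on the carbonyl carbon C3. C3 also bears the carbonyl oxygen O5 and a benzene ring, and that ring has a chlorine atom at the position opposite C3.

The step as drawn is `C[S@:4](=O)C1CC1.Clc1ccc([C:3](=[O:5])[O:2][OH:8])cc1>>C[S@:4](=O)(C1CC1)=[O:8].Clc1ccc([C:3]([OH:5])=[O:2])cc1`. The step drawn here, read from left to right, is an oxidation of a sulfoxide to a sulfone by a peracid.

On the drawing, S4-O8 and H8-O5 are the new bonds, while O8-H8 and O8-O2 break. O8 thus ends on the sulfur, which then bears two oxygens, and H8 ends on O5. In the carboxylic acid that remains, C3-O5 drops to a single bond and O2-C3 rises to a double bond, so the two oxygens on C3 exchange roles. The methyl and cyclopropyl groups stay on S4, and the chlorine stays on its ring.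

Following these bonds takes energies and bond orders. What follows is electronic energy at B3LYP-D3(BJ)/def2-SVP in the gas phase wherever nothing else is named, with each barrier counted from the complex of the two partners. By bond order is meant the Wiberg bond order in the IAO basis, by charge the IAO charge.

The atoms to look at are S4, O8, O2, H8 and O5. 25% into the stretch of the path in which the bonds change, the electronic energy at B3LYP-D3(BJ)/def2-SVP in the gas phase stands at 10.3 kcal/mol above the complex of the two partners; S4-O8 is 2.23 Å long (bond order 0.26), H8-O5 is 1.71 Å long (0.12), O8-H8 is 1.00 Å long (0.74), O8-O2 is 1.71 Å long (0.62).

Where does the transition state lie? The transition state comes at 30% of the stretch of the path in which the bonds change. In the calculation, the climb to it comes out as a barrier of 10.5 kcal/mol in electronic energy above the complex of the two partners at B3LYP-D3(BJ)/def2-SVP in the gas phase. Beside that figure stands a barrier of 19.3 kcal/mol in electronic energy above the complex of the two partners at ωB97M-V/def2-TZVP//B3LYP-D3(BJ)/def2-SVP in the gas phase.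

How far have the forming and breaking bonds come at that point? The four forming and breaking bonds have made 20% of their change in bond order at the transition state, on average: by that measure (under 40% early, over 60% late) it is early; where it lies on the way, in per cent of the stretch, is another measure.

Of S4-O8 and O8-O2, which has moved further at the transition state? At the transition state, O8-O2 is further along than S4-O8.

The bond to look at now is O8-O2, beside S4-O8. 51% into the stretch of the path in which the bonds change, the electronic energy at B3LYP-D3(BJ)/def2-SVP in the gas phase stands at 7.3 kcal/mol above the complex of the two partners; S4-O8 is 1.99 Å long (bond order 0.49), H8-O5 is 1.66 Å long (0.15), O8-H8 is 1.02 Å long (0.70), O8-O2 is 1.96 Å long (0.32).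

At 51% of that stretch the path is not yet at its end: the energy there lies 74.9 kcal/mol above the minimum at the product end of the path. The path as a whole carries a -67.6 kcal/mol reaction energy in electronic energy between the minima at the two ends of the path at B3LYP-D3(BJ)/def2-SVP in the gas phase.

Do the bonds change together or one after the other? Along the path S4-O8 lags behind O8-O2. For these two, O8-O2 reaches half of its change at 36% of the stretch of the path in which the bonds change, and S4-O8 reaches half of its change at 56% of that stretch. Then comes H8: along the path O8-H8 lags behind S4-O8. At H8 itself, along the path H8-O5 and O8-H8 change together, and H8-O5 reaches half of its change at 88% of the stretch of the path in which the bonds change, while O8-H8 reaches half of its change at 89% of that stretch. The path runs in one stage. The def2-SVP basis is too small for the bonds of oxidised sulfur. This step's reaction energy is better taken from ωB97M-V/def2-TZVP, which on the same geometries gives -81.5 kcal/mol.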